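Which bonds have to be made and which broken, atom by atom, in this reaction: `C[C@@H:5]1[CH:7]=[C:8](C(F)(F)F)[CH2:2][C:1]1=[O:9]>>C/[CH:5]=[CH:7]/[C:8](C(F)(F)F)=[CH2:2].[C-:1]#[O+:9]`?

As drawn, from left to right, this step is a cheletropic loss of carbon monoxide from a cyclic ketone to a diene.

The bonds that break are C5-C1 and C2-C1, the two ring bonds at the carbonyl carbon. No pair of atoms that starts unbonded ends up bonded here; every other change is a change of bond order between atoms already joined. C5-C7 rises to a double bond, C8-C2 rises to a double bond, and C7-C8 drops to a single bond. C1-O9 is drawn double in the ketone and triple in carbon monoxide `[C-:1]#[O+:9]`, where C1 bears a formal negative charge and O9 a formal positive charge.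

Now look at what carries these atoms. The ketone is a ring of five atoms; reading round it, they are C1, C2, C8, C7 and C5. C1 holds the carbonyl oxygen O9 and stands between C2 and C5. C2 is a methylene group. C8 carries the trifluoromethyl group and shares the ring's one carbon-carbon double bond with C7, which bears one hydrogen. C5 bears one hydrogen and a methyl group, and it is the one stereocentre of the molecule.

The diene `[CH2:2]=[C:8](/[CH:7]=[CH:5]/C)C(F)(F)F` is an open chain. What is new in it is a methylene end at C2 and, at C5, a double bond drawn trans that carries the methyl group. C5 is now a plain alkene carbon.

The geometries come from B3LYP-D3(BJ)/def2-SVP; the barriers, electronic energies in the gas phase, count from the reactant at its lowest located minimum.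

At B3LYP-D3(BJ)/def2-SVP this step's barrier is 51.5 kcal/mol, at B3LYP-D3(BJ)/def2-TZVP 47.8 kcal/mol: a move by -3.7 kcal/mol.

Its class, 378 steps computed alike, has a median of -3.5 kcal/mol for that change, with eight of ten from -4.0 kcal/mol to -2.7 kcal/mol: this step lies inside that span.

In eight of ten or more of these steps the class's median, added to the barrier at B3LYP-D3(BJ)/def2-SVP, gave the barrier at B3LYP-D3(BJ)/def2-TZVP to within 0.8 kcal/mol: on a next step of the class computed alike allow for that much.

Held against this step: the sum, 48.0 kcal/mol, lies 0.2 kcal/mol from the barrier at B3LYP-D3(BJ)/def2-TZVP, 47.8 kcal/mol: inside the allowance.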